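`[CH:7]#[N+:3][CH2-:8].C[C:6](C=O)=[CH2:4]>>C[C@:6]1(C=O)[CH2:8][N:3]=[CH:7][CH2:4]1`

`[CH:7]#[N+:3][CH2-:8].C[C:6](C(F)(F)F)=[CH2:4]>>C[C@:6]1(C(F)(F)F)[CH2:8][N:3]=[CH:7][CH2:4]1`

The two reactions shown share their class: either one, taken from left to right as drawn, is a 1,3-dipolar cycloaddition of a nitrile ylide to an alkene.

The single change between the two structures is the group on C6: a formyl group in the formyl member, a trifluoromethyl group in the trifluoromethyl member. On the left-hand side of each reaction stand two molecules. One is the nitrile ylide, identical in both members, with a terminal carbon C7 carrying one hydrogen, the nitrogen N3 with a positive formal charge, and the methylene carbon C8 with a negative formal charge. The other is an alkene, with a terminal methylene carbon C4 doubly bonded to C6, and C6 carrying a methyl group and the changed group. On the right-hand side stands one molecule, a five-membered ring of C4, C6, C8, N3 and C7. The right-hand side has two bonds that the left-hand side lacks: C7-C4 forms, and C8-C6 forms. C4-C6 drops to a single bond. The carbon-nitrogen triple bond of the ylide is a double bond in the ring, and the formal charges are gone. The changed group sits directly on C6, an atom whose bonds change: on an alkene carbon on the left, on a ring carbon on the right.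

The structures of reactants and products were optimised once, at B3LYP-D3(BJ)/def2-SVP, and both levels use them; one definition serves both members: right-hand side less left-hand side, taken between the separate, relaxed molecules of the two sides; only the level changes; the reaction energies stay electronic and in the gas phase; lower means further towards the negative; at 1.0 kcal/mol or less apart, two reaction energies are too close to call.

For the reaction energy at B3LYP-D3(BJ)/def2-SVP the calculation returns -65.7 kcal/mol for the formyl member and -72.3 kcal/mol for the trifluoromethyl member; the two differ by 6.6 kcal/mol, with the trifluoromethyl member the lower.

At ωB97M-V/def2-TZVP the reaction energy of the formyl member is -72.7 kcal/mol and that of the trifluoromethyl member -78.5 kcal/mol: the trifluoromethyl member is lower in reaction energy by 5.8 kcal/mol.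

The trifluoromethyl member's reaction energy less the formyl member's equals the energy of an exchange on paper, in which the trifluoromethyl member's reaction runs forwards and the formyl member's backwards.

The formyl member's reaction energy shifts by -7.0 kcal/mol between B3LYP-D3(BJ)/def2-SVP and ωB97M-V/def2-TZVP; the trifluoromethyl member's shifts by -6.2 kcal/mol; with its sign, the difference is -6.6 kcal/mol before and -5.8 kcal/mol after the change, 0.8 kcal/mol apart.

The count for this class covers 149 pairs built from 176 reactions: by size, reaction energies shift by 6.7 kcal/mol in the median and differences change by 0.5 kcal/mol; eight in ten differences change by no more than 1.1 kcal/mol; 115 pairs can be ranked at B3LYP-D3(BJ)/def2-SVP, and at ωB97M-V/def2-TZVP the ranking is unchanged in 108, reversed in none and lost, as too close, in 7; this pair was itself counted.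

Given a further pair from this class, take the difference at ωB97M-V/def2-TZVP to be its value at B3LYP-D3(BJ)/def2-SVP: within 1.1 kcal/mol of that value eight times out of ten; in 108 of the 115 ranked pairs the lower member stays the same; single reaction energies are shifted at least twice as much, 6.7 kcal/mol against 0.5 kcal/mol in the median; the counts compare one setting with the other and give no verdict on either level.

In this pair the difference changes by 0.8 kcal/mol, within the rule's 1.1 kcal/mol; the trifluoromethyl member stays the lower member, at B3LYP-D3(BJ)/def2-SVP and at ωB97M-V/def2-TZVP.

How often such an estimate holds was counted on some computed cases of the class; for further cases it may hold less often.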